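Six different groups on one end of a diene: how far apart do the barriers to ring closure really lie? That question is empty until the reaction itself is pinned down, so begin with the chloro member, `Cl/[CH:1]=[CH:5]/[CH:3]=[CH2:4].N#CCOC(=O)[CH:2]=[CH2:9]>>N#CCOC(=O)[C@H:2]1[C@H:1](Cl)[CH:5]=[CH:3][CH2:4][CH2:9]1`. The diene `[CH2:4]=[CH:3]/[CH:5]=[CH:1]/Cl` meets the ester `[CH2:9]=[CH:2]C(=O)OCC#N`. Two bonds form, C4-C9 and C1-C2. C5-C1 and C9-C2 each drop to a single bond, while C3-C5 rises to a double bond and C4-C3 drops to a single bond. The product `N#CCOC(=O)[C@@H]1CCC=C[C@H]1Cl` holds a ring of six carbons. In every member, the reacting atoms form a ring of six atoms at the transition state.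

What, then, differs? Only the group on C1, the diene carbon that bonds to C2, and C2 is the carbon bearing the ester group. The drawn structures sort the members by the atom bonded to C1. The chloro, bromo and fluoro members, `C=C/C=C/Cl`, `C=C/C=C/Br` and `C=C/C=C/F`, carry a halogen atom there. The trifluoromethyl and methyl members, `C=C/C=C/C(F)(F)F` and `C=C/C=C/C`, carry a carbon atom. The nitro member, `C=C/C=C/[N+](=O)[O-]`, carries a nitrogen atom, formally positive as drawn.

Does that sorting carry over to the barriers, or does each member need its own number? A height needs a stated energy and a stated zero. What follows is electronic energy at ωB97M-V/def2-TZVP on geometries from B3LYP-D3(BJ)/def2-SVP in the gas phase wherever nothing else is named, with each barrier counted from the separated molecules. Each member's transition state is the exo one; the endo paths are not compared here.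

Start inside the halogen group: the barrier in electronic energy above the separated molecules at ωB97M-V/def2-TZVP//B3LYP-D3(BJ)/def2-SVP in the gas phase for the chloro member, 15.5 kcal/mol, and that for the bromo member, 15.6 kcal/mol, are about the same. What about the third halogen? The calculation gives a barrier for the fluoro member of 15.2 kcal/mol in electronic energy above the separated molecules at ωB97M-V/def2-TZVP//B3LYP-D3(BJ)/def2-SVP in the gas phase. Next, set nitro beside methyl: the barrier in electronic energy above the separated molecules at ωB97M-V/def2-TZVP//B3LYP-D3(BJ)/def2-SVP in the gas phase for the nitro member, 14.9 kcal/mol, and that for the methyl member, 14.1 kcal/mol, are about the same. And what of the remaining carbon-bound group? In the calculation, the highest barrier in electronic energy above the separated molecules at ωB97M-V/def2-TZVP//B3LYP-D3(BJ)/def2-SVP in the gas phase in the series is 16.9 kcal/mol, for the trifluoromethyl member. How wide is the whole spread? The six members span a range of 2.8 kcal/mol between the lowest and the highest value of the barrier in electronic energy above the separated molecules at ωB97M-V/def2-TZVP//B3LYP-D3(BJ)/def2-SVP in the gas phase in the series.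

A spread alone leaves a further question open: which other quantity changes from member to member along with the barrier? Take the reaction energy, one quantity at a time: in rising order of the reaction energy in electronic energy between the separate, relaxed molecules of the two sides at ωB97M-V/def2-TZVP//B3LYP-D3(BJ)/def2-SVP in the gas phase: the bromo member, -48.9 kcal/mol, and the nitro member, -48.7 kcal/mol, and the trifluoromethyl member, -48.2 kcal/mol, and the fluoro member, -48.1 kcal/mol, and the chloro member, -47.9 kcal/mol, about the same; the methyl member, -46.1 kcal/mol.

The next candidate concerns the bonds themselves, and it needs a measure. By bond order is meant the Wiberg bond order in the IAO basis, at B3LYP-D3(BJ)/def2-SVP. How evenly do C4-C9 and C1-C2 form? The answer comes as one order: in rising order of the synchronicity at the transition state: the methyl member, 0.62, and the chloro member, 0.66, and the fluoro member, 0.66, and the bromo member, 0.67, about the same; the nitro member, 0.73, and the trifluoromethyl member, 0.75, about the same. How much of the change has happened at the saddle point? The transition state is early in all six members.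

A single index can hide the two bonds behind it, so look at them separately, beginning with methyl. C4-C9 stands at 48% of its change in bond order at the transition state of the methyl member, and C1-C2 stands at 21% of its change in bond order. Now the same two bonds in the nitro member. C4-C9 stands at 43% of its change in bond order at the transition state of the nitro member, and C1-C2 stands at 25% of its change in bond order. Which of the two has come further in the chloro member, where this reading began? At the transition state of the chloro member, C4-C9 is further along than C1-C2.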